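`CC(C)/[N:3]=[C:1](\C)[N-:6][N+:4]#[C:5]c1cccc(F)c1`

Start with what hangs on the reacting atoms as drawn: N3 carries an isopropyl group, C1 a methyl group, and C5 a phenyl ring with fluorine meta to the point of attachment, while N6 and N4 bear nothing beyond their neighbours in the chain. The step as drawn is `CC(C)/[N:3]=[C:1](\C)[N-:6][N+:4]#[C:5]c1cccc(F)c1>>CC(C)[n:3]1[c:1](C)[n:6][n:4][c:5]1-c1cccc(F)c1`. The step drawn here, read from left to right, is a ring closure of an N-imidoyl nitrile imine to a 4H-1,2,4-triazole.

The reactant is one open chain of five heavy atoms, running N3, C1, N6, N4, C5, and its two ends, N3 and C5, are unbonded. Along that chain, N3 and C1 share a double bond, C1 and N6 a single bond, N6 and N4 a single bond, and N4 and C5 a triple bond. The formal charges sit next to each other: minus on N6, plus on N4, which leaves the molecule neutral overall. One bond is drawn as new: C5-N3 forms and joins the two ends of the chain. Three drawn bond changes go with it. C1-N3 drops to a single bond, N6-C1 rises to a double bond, and C5-N4 drops from a triple bond to a double bond. The product is a five-membered ring with both formal charges gone. In it, N3 bears the isopropyl group and is singly bonded to C1 and C5, C1 bears the methyl group, and C5 bears the fluorophenyl ring.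

Both barriers count from the reactant at its lowest located minimum, at B3LYP-D3(BJ)/def2-SVP, with geometries and harmonic frequencies of that level, as an ideal gas at 298.15 K and 1 atm; in this class one molecule passes through the saddle point. Zero-point energy, thermal enthalpy and entropy all change on the way up; the first two changes, and minus the temperature times the third, make the electronic barrier a free energy of activation. On this step a correction of +1.4 kcal/mol links the electronic barrier, 4.1 kcal/mol, to the barrier in free energy, 5.5 kcal/mol. Four in five of 65 counted steps of the class show a correction from 0.0 kcal/mol to +1.2 kcal/mol, median +0.6 kcal/mol; this step's correction lies over that range. Add 0.6 kcal/mol to a further step's electronic barrier to estimate its barrier in free energy; of the class's counted steps at least four in five lay within the margin, 0.6 kcal/mol. Here: 4.1 kcal/mol plus 0.6 kcal/mol makes 4.7 kcal/mol, against 5.5 kcal/mol computed: 0.8 kcal/mol apart, outside the margin.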